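`Clc1ccc[c:9]([N:6]=[N+:3]=[N-:1])[n:8]1>>Clc1ccc[c:9]2[n:6][n:3][n:1][n:8]12`

`c1cc(-c2ccoc2)[n:8][c:9]([N:6]=[N+:3]=[N-:1])c1>>c1cc(-c2ccoc2)[n:8]2[n:1][n:3][n:6][c:9]2c1`

As drawn, from left to right, either reaction is an azide-tetrazole ring closure.

The chloro member and the 3-furyl member share one reacting unit: a pyridine ring whose carbon C9 carries an azide chain, with N6 bonded to C9, N3 in the centre and N1 at the free end. The ring nitrogen N8 is bonded to C9. Counting from N8 through C9, N6 and N3, N1 is the fifth atom, so a bond between N1 and N8 closes a ring of five atoms. In each member, N8-N1 forms and no bond breaks as drawn. C9-N6 gains double-bond character. The formal charges on N3 and N1 of the reactant are absent from the product. The one changed group stands on the other ring carbon bonded to N8, next to the atom that gains a bond: a chlorine atom in the chloro member, a 3-furyl group in the 3-furyl member. Each product is a fused bicyclic compound, in which a tetrazole ring of N8, N1, N3, N6 and C9 shares N8 and C9 with the six-membered ring. The chloro or 3-furyl group remains on the carbon beside N8.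

No lower barrier is named where the two lie within 1.0 kcal/mol; all barriers here are electronic energies from one level, B3LYP-D3(BJ)/def2-SVP; for either member a barrier is the height above the reactant at its lowest located minimum; the geometries come from the gas phase for both media. In the gas phase, the chloro member has a barrier of 22.9 kcal/mol and the 3-furyl member one of 19.6 kcal/mol; the 3-furyl member's is the lower by 3.3 kcal/mol. The chloro member comes to a barrier of 21.8 kcal/mol in a conductor-like polarizable continuum model of acetonitrile, the 3-furyl member to one of 18.7 kcal/mol; the 3-furyl member's is the lower by 3.1 kcal/mol. Set against the gas phase, the conductor-like model of acetonitrile moves the chloro member's barrier by -1.1 kcal/mol and the 3-furyl member's by -0.9 kcal/mol: the gap (the 3-furyl member's barrier less the chloro member's) goes from -3.3 kcal/mol to -3.1 kcal/mol and so moves by 0.2 kcal/mol. Taking the counted pairs of the class together, 424 pairs of 368 reactions, a barrier's move has a median size of 1.0 kcal/mol, a gap's move one of 0.3 kcal/mol, and eight of ten gaps move by no more than 0.5 kcal/mol; among the 82 pairs with a called gap in the gas phase the order is the same in the conductor-like model of acetonitrile for 59, the other way round for none and too close to call for 23; this pair is one of those counted. As for a further pair of this class, the gap in the gas phase stands for the gap in the conductor-like model of acetonitrile, give or take 0.5 kcal/mol in eight cases of ten; a single barrier is another matter: its median move, 1.0 kcal/mol, is at least twice the gap's, 0.3 kcal/mol; none of these numbers says how accurate the continuum model is. This pair's gap moves by 0.2 kcal/mol, within the allowance of 0.5 kcal/mol; the order of the two holds, with the 3-furyl member the lower in the gas phase as in the conductor-like model of acetonitrile.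

How often such an estimate holds was counted on some computed cases of the class; for further cases it may hold less often.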